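The forecaster had the drawing, the bonds that change, the level and the medium, and not one number from the calculation. What it could not see was how far any bond stretches at the top of the climb, or what the climb costs.

The step as drawn is `C[C:5]1=[C:9](Cc2ccccc2)[CH2:1]C[CH2:8]1>>C[C:5]1=[CH:8]C[CH:1]=[C:9]1Cc1ccccc1.[H][H]`. The step drawn here, read from left to right, is a loss of dihydrogen from a five-membered ring (a 1,4-elimination across the ring).

Start with the left side, as anyone at a drawing would. The ring holds five carbons: C5, C9, C1, C8 and one methylene that joins C1 to C8. C5 bears a methyl group and C9 bears a benzyl group, and these two carbons share the ring double bond. C1 stands next to C9 and C8 next to C5. H1 sits on C1 and H8 sits on C8. On the right side the ring has two double bonds, and a hydrogen molecule has left. H1-H8 forms, while H1-C1 and C8-H8 break. C1-C9 rises to a double bond, C5-C8 rises to a double bond, and C9-C5 drops to a single bond.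

From the drawing one would expect the main cost to lie in breaking two strong carbon-hydrogen bonds. The forecaster pictured the two hydrogens having to lean toward each other across the ring. The forecaster reasoned that the forming hydrogen-hydrogen bond and the new conjugation would repay only part of that cost. The forecaster judged that the methyl and benzyl groups would matter little to the barrier. It concluded that the step would be clearly uphill. The forecaster reasoned that an uphill step should place the transition state toward the product side, and it called that transition state late. It expected both carbon-hydrogen bonds to be heavily stretched there. It expected H1-H8 to be close to the distance in a free hydrogen molecule and still a bit elongated.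

Now to the calculation. The optimised saddle point has a single imaginary frequency of 1403i cm-1. Take the carbon-hydrogen bond at C1. The calculation has H1-C1 measuring 1.11 Å at the reactant end of the path, and the saddle point has H1-C1 measuring 1.57 Å at the transition state. The forecast of 1.42 Å for H1-C1 was 0.15 Å too short. At C8 the picture starts from C8-H8 measuring 1.11 Å at the reactant end of the path and comes to C8-H8 measuring 1.56 Å at the transition state. H1-C1 at the transition state, 1.57 Å, and C8-H8, 1.56 Å, are about the same.

Between the two hydrogens, the departing molecule comes with H1-H8 measuring 0.76 Å at the product end of the path, and the saddle point carries H1-H8 measuring 1.00 Å at the transition state. The forecast of 0.98 Å for H1-H8 was 0.02 Å too short, which counts as a hit.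

Lengths are one measure of the change, and electrons are another. The charges are IAO charges and the bond orders are of Wiberg's kind, in the IAO basis, at B3LYP-D3(BJ)/def2-SVP. The two bonds to carbon show H1-C1 with a bond order of 0.40 at the transition state and C8-H8 with a bond order of 0.41. Between the hydrogens the calculation has H1-H8 with a bond order of 0.47. Around the ring stand C1-C9 with a bond order of 1.37, C5-C8 with a bond order of 1.36 and C9-C5 with a bond order of 1.43.

The two hydrogens can also be followed by their charges. H1 shows a charge of 0.12 e on H1 at the reactant end of the path and a charge of 0.00 e on H1 at the transition state. H8 shows a charge of 0.12 e on H8 at the reactant end of the path and a charge of 0.01 e on H8 at the transition state.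

How does the path run from one end to the other? The path runs in one stage, and along the path H1-C1 and C8-H8 change together. H1-C1 stands at 57% of its change in bond order at the transition state, and C8-H8 stands at 57% of its change in bond order. H1-H8 stands at 48% of its change in bond order. On average the three forming and breaking bonds stand at 54% of their change in bond order. The blind forecast that the transition state would be late does not hold: the transition state is central.

That leaves the cost of the whole business. Energies are given in electronic energy at ωB97M-V/def2-TZVP//B3LYP-D3(BJ)/def2-SVP in the gas phase and a barrier is counted from the reactant at its lowest located minimum, unless something else is named. For the overall change, the calculation gives a reaction energy of 32.2 kcal/mol at ωB97M-V/def2-TZVP//B3LYP-D3(BJ)/def2-SVP in the gas phase, in electronic energy, between the separate, relaxed molecules of the two sides. The climb to the saddle point comes out as a barrier of 64.7 kcal/mol at ωB97M-V/def2-TZVP//B3LYP-D3(BJ)/def2-SVP in the gas phase, in electronic energy, above the reactant at its lowest located minimum. The blind forecast of 62.0 kcal/mol for the barrier in electronic energy above the reactant at its lowest located minimum at ωB97M-V/def2-TZVP//B3LYP-D3(BJ)/def2-SVP in the gas phase was 2.7 kcal/mol too low.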